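Notes to self on a carbon shift, forecast against calculation. The forecaster saw the two drawn structures, the list of bonds that change, and the level and medium. It saw no number of the calculation.

The reaction is `[H]/N=[C:5](/[C:6](O)=[CH:2]\O)[CH2:8]N>>N=[C:5]=[C:6](O)[CH:2](O)[CH2:8]N`. In the reactant `[H]/N=[C:5]([CH2:8]N)/[C:6](O)=[CH:2]\O` the aminomethyl carbon C8 is bonded to C5, the carbon of the imine group. C5 is bonded to C6, which bears a hydroxyl group, and C6 is double-bonded to C2, which bears the other hydroxyl group. In the product `N=[C:5]=[C:6](O)[CH:2](O)[CH2:8]N` C8 is bonded to C2. Between the two pictures C8-C5 breaks and C8-C2 forms. C6-C5 rises to a double bond, and C6-C2 drops to a single bond. No hydrogen changes its place. The reacting atoms C8, C5, C6 and C2 make a ring of four atoms at the transition state.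

Now the forecast. The forecaster pictured the migrating carbon bridging both termini, with partial bonds to each. It reasoned that a shift of a plain alkyl group across three atoms should be electronically disfavoured. The forecaster thought the amino lone pair could help the migrating carbon only a little. It reasoned that donation from the hydroxyl groups and the imine nitrogen would ease the cost somewhat, but that the cost of bridging would remain. From this the forecaster concluded that the barrier should lie where forbidden alkyl migrations lie. On the position, the forecaster judged the cumulated product to be the poorer arrangement beside the conjugated reactant, so it expected a transition state on the product side. The forecaster inferred that the forming bond should be the more advanced of the two and the breaking bond the more stretched.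

Bond orders (Wiberg, IAO basis) and IAO charges are ours, at B3LYP-D3(BJ)/def2-SVP on the geometries of the RGD1 data set. The saddle point and the energies are that set's own: electronic energies at B3LYP-D3/TZVP in the gas phase, each side as the set optimised it. The set assigned the saddle point to this reaction with a trained classifier, and it reports no path followed from it at a DFT level.

Geometry of the four-atom ring comes next in these notes. The calculation gives lengths of 2.58 Å for C8-C2 and 2.40 Å for C8-C5 at the transition state. For the same two contacts it gives a bond order of 0.27 for C8-C2 and a bond order of 0.27 for C8-C5. On how far each has come: C8-C2 has made 28% of its change in bond order, and C8-C5 has made 73% of its change in bond order. The guess that the forming bond would be the more advanced and the breaking bond the more stretched does not hold. On the pair as a whole: the two forming and breaking bonds have made 50% of their change in bond order on average. The backbone shows a bond order of 1.52 for C6-C5 and a bond order of 1.22 for C6-C2. The migrating carbon carries -0.19 e on C8, and the termini carry 0.08 e on C5 and 0.02 e on C2.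

Then the energies. The calculation gives a 79.5 kcal/mol barrier above the reactant. For the step as a whole it gives a 10.5 kcal/mol reaction energy. For the way back it gives a reverse barrier of 68.9 kcal/mol above the product.

Verdicts, item by item. On the barrier: the blind forecast of 55.0 kcal/mol for the barrier was 24.5 kcal/mol too low. On the position of the saddle point: the blind forecast that the transition state would be late does not hold: this is a central transition state. On the forming bond: the blind forecast of 2.05 Å for C8-C2 at the transition state was 0.53 Å too short. On the breaking bond: the forecast of 2.20 Å for C8-C5 was 0.20 Å too short.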